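`C[CH:9]=[N+:5]=[N-:1].COc1ccc(C[C:6]#[CH:8])cc1`

Five atoms make up the ring in which the bonds change: C9, N5 and N1 from one partner, C8 and C6 from the other. The reaction as drawn is `C[CH:9]=[N+:5]=[N-:1].COc1ccc(C[C:6]#[CH:8])cc1>>COc1ccc(C[C:6]2=[CH:8][N:1]=[N:5][C@@H:9]2C)cc1`. As drawn, from left to right, this step is a 1,3-dipolar cycloaddition of a diazo compound to an alkyne.

On the left stands the diazo compound `C[CH:9]=[N+:5]=[N-:1]`. Its chain of three atoms runs C9, N5, N1: C9 carries a methyl group and one hydrogen, N5 carries the formal plus charge and N1 the formal minus charge. Beside it stands the alkyne `[CH:8]#[C:6]Cc1ccc(OC)cc1`. C8 is the terminal carbon and holds its hydrogen; C6 is the inner carbon, tied through a methylene group to a benzene ring with a methoxy group at the para position.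

On the right, in `COc1ccc(C[C:6]2=[CH:8][N:1]=[N:5][C@@H:9]2C)cc1`, the same atoms have closed into a ring, and both partners end up in the one molecule. Two bonds form: C9-C6 and N1-C8. C9-N5 drops to a single bond. C6 and C8 have a double bond between them, and the ring also holds a double bond between N1 and N5. C9 is now a ring carbon with its methyl group and its hydrogen, and the methylene group with its benzene ring stays on C6.

Three things are open for anyone planning with this step: the height of the climb, the place of its top along the path, and the energy between the two ends. The setting, unless another is named: electronic energy, B3LYP-D3(BJ)/def2-SVP, the gas phase, with a barrier measured from the complex of the two partners. The bond orders are of Wiberg's kind, in the IAO basis and the charges are IAO charges.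

Look at the pairs C9 with C6 and N1 with C8: 4% into the stretch of the path in which the bonds change, the electronic energy at B3LYP-D3(BJ)/def2-SVP in the gas phase stands at 9.5 kcal/mol above the complex of the two partners; C9-C6 is 2.63 Å long (bond order 0.07), N1-C8 is 2.58 Å long (0.06).

How high is the barrier? The calculation gives a barrier that comes to 16.9 kcal/mol above the complex of the two partners, in electronic energy at B3LYP-D3(BJ)/def2-SVP in the gas phase. Right beside it stands a barrier that comes to 18.9 kcal/mol above the complex of the two partners, in electronic energy at ωB97M-V/def2-TZVP//B3LYP-D3(BJ)/def2-SVP in the gas phase.

Where does the transition state lie? 32% of the stretch of the path in which the bonds change lies before the transition state. How far have the two forming bonds come there? Early or late is judged here by the bond orders: on average the two forming bonds have come 26% of their way at the transition state (early under 40%, late over 60%), which makes it early; the place on the way, in per cent of the stretch, is a second measure. Along the path the bonds change in one stage.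

Now look again at C9-C6 and N1-C8: 99% into the stretch of the path in which the bonds change, the electronic energy at B3LYP-D3(BJ)/def2-SVP in the gas phase stands at 43.7 kcal/mol below the complex of the two partners; C9-C6 is 1.53 Å long (bond order 0.98), N1-C8 is 1.57 Å long (1.00). The path goes on beyond the point at 99% of that stretch: the energy there is still 7.3 kcal/mol above the minimum at the product end of the path. In the calculation the step has a reaction energy of -51.0 kcal/mol between the minima at the two ends of the path, in electronic energy at B3LYP-D3(BJ)/def2-SVP in the gas phase.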